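How do the bonds change when this four-membered ketone opens, and how high is the barrier of the step?

Start with the groups that sit on the reacting atoms, as the reaction is drawn: `O=[C:6]1[CH:4]=[C:7](Cl)[C@H:2]1C(F)F>>O=[C:6]=[CH:4]/[C:7](Cl)=[CH:2]/C(F)F`.

The step drawn here, read from left to right, is an electrocyclic ring opening of a cyclobutenone to a vinylketene.

The reactant is a ring of four carbon atoms, C6, C4, C7 and C2, with one double bond in it, C4-C7. C6 is the carbonyl carbon: it carries a doubly bonded oxygen atom outside the ring and has C4 and C2 as its ring neighbours. C4 carries one hydrogen and stands between the carbonyl carbon and C7. C7 carries the chlorine atom, and its ring neighbours are C4 and C2. C2 is the one saturated carbon of the ring: it carries one hydrogen and a difluoromethyl group, and it is a stereocentre as drawn. The chlorine atom therefore stands right next to the carbon with the difluoromethyl group, and the carbonyl group stands on the other side of that same carbon.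

All four ring bonds take part. C6-C2 breaks, and the ring is gone. C6-C4 rises to a double bond, and C6 now bears two double bonds, one to oxygen and one to C4, as the ketene end of the open chain `O=[C:6]=[CH:4]/[C:7](Cl)=[CH:2]/C(F)F`. C4-C7 drops to a single bond. C7-C2 rises to a double bond, and C2, with its hydrogen and its difluoromethyl group, is no longer a stereocentre. The chlorine atom stays on C7.

Both barriers are electronic energies in the gas phase, counted from the reactant at its lowest located minimum, on geometries from B3LYP-D3(BJ)/def2-SVP.

23.8 kcal/mol at B3LYP/def2-SVP, 23.7 kcal/mol at B3LYP-D3(BJ)/def2-SVP: this step's barrier moves by -0.1 kcal/mol between the two.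

The 578 steps of its class computed alike show -0.5 kcal/mol in the median for that change, eight of ten between -1.3 kcal/mol and +0.1 kcal/mol: this step lies inside that span.

Between B3LYP/def2-SVP and B3LYP-D3(BJ)/def2-SVP the class's median move is small, -0.5 kcal/mol: on a next step of this class computed alike it is the allowance that counts: 0.8 kcal/mol around the barrier at B3LYP/def2-SVP with the median added, as in eight of ten or more of these steps.

This step's own sum, 23.3 kcal/mol, misses its barrier at B3LYP-D3(BJ)/def2-SVP by 0.4 kcal/mol: within the allowance.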